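Which bonds, named by their atom labels, have to be made and broken in `[CH:5]#[N+:7][CH2-:6].COC(=O)C1=CC(=O)[CH:3]=[CH:4]C1=O>>COC(=O)C1=CC(=O)[C@@H:3]2[CH:5]=[N:7][CH2:6][C@@H:4]2C1=O`, and what do the two reactants become?

As drawn, from left to right, this step is a 1,3-dipolar cycloaddition of a nitrile ylide to an alkene.

Two bonds form: C5-C3 and C6-C4. C3-C4, a double bond on the left, drops to a single bond, and no atom leaves its partner.

The nitrile ylide is a chain of three heavy atoms. C5 stands at one end with one hydrogen and is joined by a triple bond to N7, the central atom, which has a positive formal charge. N7 is singly bonded to C6, the other end, a methylene carbon with a negative formal charge.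

The other reactant is a six-membered carbon ring with two ketone carbonyl groups opposite each other and a methyl ester group on the ring. C3 and C4 are neighbours in this ring, each with one hydrogen and each bonded to one of the two carbonyl carbons. The carbonyl carbon beside C4 is bonded to the ring carbon that bears the ester group.

The product is a single molecule in which a five-membered ring is fused to a six-membered ring. The new ring runs from C3 through C5, N7, C6 and C4 back to C3, and C3-C4 is the bond shared by the two rings. Between C5 and N7 the drawing has a double bond in place of the triple bond, and N7 and C6 carry no formal charge. C3 and C4 each have a hydrogen and a drawn configuration.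

Reaction energies are differences between the separate, relaxed molecules of the two sides; all energies are electronic energies in the gas phase; only the level of the energy changes: the geometries are those of B3LYP-D3(BJ)/def2-SVP.

At M06-2X/def2-TZVP this step's reaction energy is -69.4 kcal/mol; at ωB97M-V/def2-TZVP it is -73.4 kcal/mol; the shift is -4.0 kcal/mol.

Within the class, over 262 counted steps, the median shift is -3.8 kcal/mol and eight of ten fall between -4.3 kcal/mol and -3.4 kcal/mol; among those counted, this step lies inside that span.

For a further step in this class, take 3.8 kcal/mol off the value at M06-2X/def2-TZVP, and the result estimates its reaction energy at ωB97M-V/def2-TZVP, give or take 0.5 kcal/mol (how far the span above reaches from its median); the margin is on the shift between the two levels alone, not on how accurate either level is.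

Applied to this step, the rule turns -69.4 kcal/mol into -73.2 kcal/mol (less 3.8 kcal/mol), against -73.4 kcal/mol at ωB97M-V/def2-TZVP; the difference, 0.2 kcal/mol, is inside the margin.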